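The bonds to be made and broken carry their atom labels in the reaction as drawn: `C[C:3](=[O:5])[O:1][CH2:7][CH2:9]c1cccc(Cl)c1>>C[C:3]([OH:5])=[O:1].Clc1cccc([CH:9]=[CH2:7])c1`. As drawn, from left to right, this step is an ester pyrolysis (syn elimination of an acid from a carboxylic or carbonic ester). One bond has to form, H9-O5, and two have to break, H9-C9 and C7-O1. Three further bonds change their order: C9-C7 rises to a double bond, O1-C3 rises to a double bond, and C3-O5 drops to a single bond.

The reactant, `C[C:3](=[O:5])[O:1][CH2:7][CH2:9]c1cccc(Cl)c1`, is an acetate ester whose alcohol part is a two-carbon chain ending in a chlorinated benzene ring. C3 is the ester carbon. It bears a methyl group, the carbonyl oxygen O5 and the ester oxygen O1. O1 links C3 to C7, a methylene carbon. C7 is bonded to C9, another methylene carbon, and C9 bears the benzene ring directly. H9 is one of the two hydrogens on C9. The benzene ring has six carbons as drawn, and its chlorine stands meta to the chain. Apart from O1 and that ring, the chain carries nothing but hydrogens.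

At the saddle point the reacting atoms form a ring of six atoms: H9, O5, C3, O1, C7 and C9. The products are acetic acid, `C[C:3](=[O:1])[OH:5]`, which holds the former H9 on O5, and the chlorinated styrene `[CH2:7]=[CH:9]c1cccc(Cl)c1`, whose new vinyl group ends in the methylene carbon C7.

Gas phase, electronic energies, barriers from the reactant at its lowest located minimum; the geometries come from B3LYP-D3(BJ)/def2-SVP. This step's barrier is 45.8 kcal/mol at B3LYP-D3(BJ)/def2-SVP and 49.3 kcal/mol at ωB97M-V/def2-TZVP: it moves by +3.5 kcal/mol. Its class, 151 steps computed alike, has a median of +4.6 kcal/mol for that change, with eight of ten from +3.5 kcal/mol to +6.4 kcal/mol: this step lies at the lower edge of that span. Add the class's median to a barrier at B3LYP-D3(BJ)/def2-SVP: in eight of ten or more of these steps the sum lay within 1.8 kcal/mol of the barrier at ωB97M-V/def2-TZVP; on a next step of the class allow for as much. On this step itself 45.8 kcal/mol with the median added gives 50.4 kcal/mol, 1.1 kcal/mol from the 49.3 kcal/mol at ωB97M-V/def2-TZVP: within that allowance; with nothing added the two barriers lie 3.5 kcal/mol apart; this step is one of the 151 steps counted.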